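`CC(=O)[C:4]#[N+:5][O-:8].CO/[CH:2]=[CH:9]/C#N`

Five atoms carry all the change here: C2, C4, N5, O8 and C9, and at the saddle point they form a ring of five. What has to be known about them? Begin with what the drawn structures show. In `CC(=O)[C:4]#[N+:5][O-:8]` the carbon C4 bears an acetyl group and is triply bonded to N5, which holds a positive formal charge; O8, bonded to N5, holds the negative one. In `CO/[CH:2]=[CH:9]/C#N` the carbon C2 bears a methoxy group and C9 a cyano group, with a double bond between them. The product is `CO[C@@H:2]1[C:4](C(C)=O)=[N:5][O:8][C@H:9]1C#N`. Two bonds form: C4-C2 is a new bond, and O8-C9 is a new bond. The C2-C9 bond drops to a single bond. The triple bond of C4 and N5 is drawn as a double bond in the product, and both formal charges are gone. The product holds a ring of five members, with the methoxy and cyano groups on neighbouring ring carbons.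

How high is the saddle point, and how far below the two molecules does the product lie? A number needs its convention, and here energies are given in electronic energy at B3LYP-D3(BJ)/def2-SVP in the gas phase, unless something else is named, and a barrier is counted from the separated molecules. The saddle point and the minima on both sides were optimised at this level, and there the climb comes out as a 13.5 kcal/mol barrier in electronic energy above the separated molecules at B3LYP-D3(BJ)/def2-SVP in the gas phase. For the product the same calculation yields a -31.9 kcal/mol reaction energy in electronic energy between the separate, relaxed molecules of the two sides at B3LYP-D3(BJ)/def2-SVP in the gas phase.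

How firmly does such a number stand once the level is exchanged? Every other level is a single point on these geometries. Take the other basis set to begin with: going from B3LYP-D3(BJ)/def2-SVP to B3LYP-D3(BJ)/def2-TZVP//B3LYP-D3(BJ)/def2-SVP, in electronic energy in the gas phase, raises the barrier, counted from the separated molecules, by 3.7 kcal/mol. The product then comes with a -27.9 kcal/mol reaction energy in electronic energy between the separate, relaxed molecules of the two sides at B3LYP-D3(BJ)/def2-TZVP//B3LYP-D3(BJ)/def2-SVP in the gas phase. What does the next level say? Going from B3LYP-D3(BJ)/def2-SVP to M06-2X/def2-TZVP//B3LYP-D3(BJ)/def2-SVP, in electronic energy in the gas phase, raises the barrier, counted from the separated molecules, by 9.1 kcal/mol. Its answer for the product is a -35.9 kcal/mol reaction energy in electronic energy between the separate, relaxed molecules of the two sides at M06-2X/def2-TZVP//B3LYP-D3(BJ)/def2-SVP in the gas phase. One level remains: going from B3LYP-D3(BJ)/def2-SVP to ωB97X-D/def2-SVP//B3LYP-D3(BJ)/def2-SVP, in electronic energy in the gas phase, raises the barrier, counted from the separated molecules, by 4.2 kcal/mol. It finds a -37.8 kcal/mol reaction energy in electronic energy between the separate, relaxed molecules of the two sides at ωB97X-D/def2-SVP//B3LYP-D3(BJ)/def2-SVP in the gas phase. Which barrier, then, is a reader to quote for this step? Only one that names its level, and side by side the barrier in electronic energy above the separated molecules in the gas phase, always with the saddle point and the minima on both sides as optimised at B3LYP-D3(BJ)/def2-SVP, comes to 13.5 kcal/mol at B3LYP-D3(BJ)/def2-SVP, 17.2 kcal/mol at B3LYP-D3(BJ)/def2-TZVP, 22.5 kcal/mol at M06-2X/def2-TZVP and 17.7 kcal/mol at ωB97X-D/def2-SVP.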